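`C=CC[N+:6](=[CH2:3])[O-:4].CC(C)O[CH:5]=[CH2:9]`

C3 is a bare methylene carbon, double-bonded to N6. N6 carries the positive charge and an allyl group. O4 is bonded to N6 and carries the negative charge. On the other partner, C5 bears the isopropoxy group and C9 is a terminal methylene.

The step as drawn: `C=CC[N+:6](=[CH2:3])[O-:4].CC(C)O[CH:5]=[CH2:9]>>C=CC[N:6]1[CH2:3][CH2:9][C@H:5](OC(C)C)[O:4]1`.

Two bonds form, C3-C9 and O4-C5. C3-N6 drops to a single bond. C9-C5 drops to a single bond. The product ring has five atoms: N6, C3, C9, C5 and O4. I commit to that reading.

The step drawn here, read from left to right, is a 1,3-dipolar cycloaddition of a nitrone to an alkene.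

The forecaster reasoned that this pairing would be reasonably fast. It reasoned that bringing two closed-shell molecules together would still cost energy. It expected some lost conjugation in the nitrone as well. The forecaster reasoned that one carbon-carbon pi bond and one carbon-nitrogen pi bond would turn into two new sigma bonds. It expected the step to be exothermic on the electronic surface.

Now I need an energy. I fix my terms first: unless something else is named, barriers are counted from the separated molecules and given in electronic energy, in the gas phase, at ωB97M-V/def2-TZVP//B3LYP-D3(BJ)/def2-SVP. The calculation gives a 9.6 kcal/mol barrier at ωB97M-V/def2-TZVP//B3LYP-D3(BJ)/def2-SVP in the gas phase, in electronic energy, above the separated molecules. On the height of the saddle point, the blind forecast of 13.0 kcal/mol for the barrier in electronic energy above the separated molecules at ωB97M-V/def2-TZVP//B3LYP-D3(BJ)/def2-SVP in the gas phase was 3.4 kcal/mol too high.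

I move to the next kind of energy. Here I write down a 10.8 kcal/mol barrier at ωB97M-V/def2-TZVP//B3LYP-D3(BJ)/def2-SVP in the gas phase, in electronic energy with zero-point energy, above the separated molecules. The enthalpy of activation is the difference in enthalpy between the saddle point and the reactants, with the zero-point and thermal energy of each included. On that scale I read a 10.3 kcal/mol barrier at ωB97M-V/def2-TZVP//B3LYP-D3(BJ)/def2-SVP in the gas phase, in enthalpy, above the separated molecules. Then comes free energy, and I note a 22.9 kcal/mol barrier at ωB97M-V/def2-TZVP//B3LYP-D3(BJ)/def2-SVP in the gas phase, in free energy (harmonic, 1 atm), above the separated molecules. The low modes get their own treatment next, which leaves a 24.1 kcal/mol barrier at ωB97M-V/def2-TZVP//B3LYP-D3(BJ)/def2-SVP in the gas phase, in free energy (low modes after Grimme, 1 atm), above the separated molecules. Last comes the standard state, and I settle on a 22.2 kcal/mol barrier at ωB97M-V/def2-TZVP//B3LYP-D3(BJ)/def2-SVP in the gas phase, in free energy (low modes after Grimme, 1 M), above the separated molecules.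

Now the zero. Two partners offer two starting points: the separated molecules and the complex they form. From the second I note a 15.6 kcal/mol barrier at ωB97M-V/def2-TZVP//B3LYP-D3(BJ)/def2-SVP in the gas phase, in electronic energy, above the complex of the two partners. Beside it stands a 17.6 kcal/mol barrier at ωB97M-V/def2-TZVP//B3LYP-D3(BJ)/def2-SVP in the gas phase, in free energy (low modes after Grimme, 1 M), above the complex of the two partners. Counted from the complex of the two partners the barrier in electronic energy at B3LYP-D3(BJ)/def2-SVP in the gas phase is 7.9 kcal/mol higher than counted from the separated molecules. The depth of the complex is no sharp number here: in a double-zeta basis close partners borrow each other's basis functions, and that lowers both the complex and the transition state by a few kcal/mol against the separated molecules.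

Where does the step lead? The step shows a -33.7 kcal/mol reaction energy at ωB97M-V/def2-TZVP//B3LYP-D3(BJ)/def2-SVP in the gas phase, in electronic energy, between the minima at the two ends of the path. I also note a -28.2 kcal/mol reaction energy at B3LYP-D3(BJ)/def2-SVP in the gas phase, in electronic energy, between the minima at the two ends of the path. I finish on a -40.8 kcal/mol reaction energy at ωB97M-V/def2-TZVP//B3LYP-D3(BJ)/def2-SVP in the gas phase, in electronic energy, between the separate, relaxed molecules of the two sides. The blind forecast of -31.0 kcal/mol for the reaction energy in electronic energy between the separate, relaxed molecules of the two sides at ωB97M-V/def2-TZVP//B3LYP-D3(BJ)/def2-SVP in the gas phase was 9.8 kcal/mol too high.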